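`CCC[C:2]([C-:9](C(F)(F)F)[N+:4](C)=[CH2:6])=[O:8]>>CCC[C:2]1=[C:9](C(F)(F)F)[N:4](C)[CH2:6][O:8]1`

`C[N+:4](=[CH2:6])[C-:9](C(F)(F)F)[C:2](C1OCCO1)=[O:8]>>C[N:4]1[CH2:6][O:8][C:2](C2OCCO2)=[C:9]1C(F)(F)F`

The two reactions shown share their class: either one, taken from left to right as drawn, is a ring closure of an acyl azomethine ylide to a 4-oxazoline.

The single change from the propyl member to the 1,3-dioxolan-2-yl member is the group on C2: a propyl group in the propyl member, a 1,3-dioxolan-2-yl group in the other. The 1,3-dioxolan-2-yl group is a saturated five-membered ring of two oxygens and three carbons, joined to the rest of the molecule through the carbon between its two oxygens.

On the left-hand side of either reaction stands an open-chain ylide. Its C9 bears a formal negative charge and a trifluoromethyl group, and it is bonded to N4 and to the ketone carbon C2, which is doubly bonded to O8. N4 bears a formal positive charge and a methyl group, and it is doubly bonded to the methylene carbon C6.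

On the right-hand side stands a neutral five-membered ring with one nitrogen and one oxygen. Its ring atoms are C2, C9, N4, C6 and O8. The right-hand side has the new bond C6-O8, which closes this ring. N4-C6 drops to a single bond, C2-O8 drops to a single bond, and C9-C2 rises to a double bond. The formal charges on C9 and N4 are gone.

The changed group sits on C2 on both sides, directly on an atom whose bonds change: on the left it is attached to the ketone carbon, on the right to a ring carbon bonded to O8 and doubly bonded to C9.

Either member's reaction energy is a difference between the reactant and the product, each at its lowest located minimum: right-hand side less left-hand side; the level B3LYP-D3(BJ)/def2-SVP and the gas phase are common to the four reaction energies; which member has the lower, that is the more negative, reaction energy is said only for differences above 1.0 kcal/mol; structures are not part of the comparison: reactants and products are those of B3LYP-D3(BJ)/def2-SVP, and so are the harmonic frequencies; zero-point correction means adding, for each molecule, the energy that its harmonic vibrations keep at absolute zero. The propyl member has a reaction energy of -11.6 kcal/mol in electronic energy, the 1,3-dioxolan-2-yl member one of -9.5 kcal/mol: a difference of 2.1 kcal/mol, and the propyl member lies lower. In the zero-point-corrected energy, -10.5 kcal/mol is computed as the reaction energy of the propyl member, -8.6 kcal/mol as that of the 1,3-dioxolan-2-yl member; the two differ by 1.9 kcal/mol, with the propyl member the lower. On paper, the 1,3-dioxolan-2-yl member's reaction forwards and the propyl member's backwards add up to an exchange, whose energy is the 1,3-dioxolan-2-yl member's reaction energy less the propyl member's. As the kind of energy changes, the propyl member's reaction energy shifts by +1.1 kcal/mol, the 1,3-dioxolan-2-yl member's by +0.9 kcal/mol: the difference goes from +2.1 kcal/mol to +1.9 kcal/mol, a change of 0.2 kcal/mol. For 30 counted pairs from 33 reactions of the class, a reaction energy shifts by 1.1 kcal/mol in the median, a difference by 0.1 kcal/mol (sizes only); eight in ten differences change by 0.2 kcal/mol at most; a lower member can be named in electronic energy in 23 pairs: in the zero-point-corrected energy the same member is lower in 23, the other in none, and the call is too close in none; this pair was itself counted for the class. For one more pair from the class, the difference in electronic energy is kept as the estimate in the zero-point-corrected energy, with 0.2 kcal/mol either way covering eight cases out of ten; the lower member stays the lower in 23 of 23 pairs that can be ranked; single reaction energies are shifted at least twice as much, 1.1 kcal/mol against 0.1 kcal/mol in the median; the accuracy of the harmonic treatment is not what these counts test. Held against that rule, this pair's difference changes by 0.2 kcal/mol, within the rule's 0.2 kcal/mol; the propyl member stays the lower member, in electronic energy and in the zero-point-corrected energy.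

How often such an estimate holds was counted on some computed cases of the class; for further cases it may hold less often.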